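Student: How close can somebody come to the transition state of this ring closure with nothing but the drawn structures in hand?

A good case to try it on. Let me begin with what the forecaster could see. It had the two drawn reactants, the drawn product, the list of bonds that change, the method and the medium. It saw nothing of the computed geometry and nothing of the energies. The whole step is `[CH:7]#[N+:8][CH2-:6].O=C(C1CC1)[CH:4]=[CH2:3]>>O=C(C1CC1)[C@@H:4]1[CH:7]=[N:8][CH2:6][CH2:3]1`, and partner A is `[CH:7]#[N+:8][CH2-:6]`, which bears C6, C7 and N8, and partner B is `[CH2:3]=[CH:4]C(=O)C1CC1`, which bears C3 and C4. As drawn, C6 bears the formal negative charge and N8 the formal positive one. In the other molecule C4 sits next to the carbonyl carbon, which also bears a cyclopropyl ring, and C3 is the methylene end of the double bond. C7-C4 forms and C6-C3 forms, so a five-membered ring closes in the product.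

Now the reasoning. The forecaster reasoned, probably mistakenly, that the nucleophilic end of the three-atom unit should be C6, with C7 expected to be the weaker nucleophile; in a nitrile ylide like this one the nucleophilic end is usually the nitrile carbon, C7. It thought that the carbonyl group would pull electron density out of the double bond, so that C3 should be the site poorest in electrons. From this the forecaster concluded that the contact between C6 and C3 would be the dominant one. It therefore expected C6-C3 to be the shorter of the two new contacts at the saddle point and C7-C4 to be clearly the longer. The forecaster judged the three-atom partner to be high in energy and the electronic match to be good, so the barrier from the complex should be low. For the same reason it expected a transition state that comes early, with both contacts still long.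

Then the calculation, starting with geometry. The optimised saddle point, with the ketone carbonyl group s-cis to the reacting double bond, shows C7-C4 at 2.54 Å at the transition state. On this contact, the forecast of 2.60 Å for C7-C4 was 0.06 Å too long, which counts as a hit. The other contact appears as C6-C3 at 2.38 Å. The forecast of 2.15 Å for C6-C3 was 0.23 Å too short. For scale, the finished ring has C7-C4 at 1.53 Å at the product end of the path and C6-C3 at 1.55 Å.

Next the energy, which needs its convention: what follows is electronic energy at M06-2X/def2-TZVP on geometries from B3LYP-D3(BJ)/def2-SVP in the gas phase wherever nothing else is named, with each barrier counted from the complex of the two partners. The climb comes out as a 6.6 kcal/mol barrier in electronic energy above the complex of the two partners at M06-2X/def2-TZVP//B3LYP-D3(BJ)/def2-SVP in the gas phase. Regarding that height, the blind forecast of 9.5 kcal/mol for the barrier in electronic energy above the complex of the two partners at M06-2X/def2-TZVP//B3LYP-D3(BJ)/def2-SVP in the gas phase was 2.9 kcal/mol too high.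

What remains is where on the path the saddle point lies. A word on terms: bond orders are Wiberg bond orders in the IAO basis and charges are IAO charges, at B3LYP-D3(BJ)/def2-SVP. In the calculation, C7-C4 has covered 16% of the way to its product bond order at the transition state, and C6-C3 has covered 26% of the way to its product bond order. On average the two forming bonds stand at 21% of their change in bond order. As to the position, the blind forecast that the transition state would be early holds: this is an early transition state.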